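`C[CH2:5]/[CH:6]=[N:2]\[C:4](N)=[CH2:1]`

C5 is the methylene carbon of an ethyl group on C6, and C6 is the imine carbon, double-bonded to N2. N2 is joined to C4, which bears an amino group and the terminal methylene carbon C1. The reaction as drawn is `C[CH2:5]/[CH:6]=[N:2]\[C:4](N)=[CH2:1]>>C[CH2:5][CH2:1][C:4](N)=[N+:2]=[CH-:6]`. C5 moves from C6 to C1: C5-C1 forms and C5-C6 breaks. C4-C1 drops to a single bond and C4-N2 rises to a double bond. The drawn product has a positive charge on N2 and a negative charge on C6.

From these structures one would expect a strongly uphill step, with a charge-separated product set against a neutral reactant. The forecaster reasoned that the migrating carbon would have to keep partial bonds to both termini. It reasoned that neither terminus would offer a good leaving or accepting group. The forecaster judged that such a shift would cost about what homolysis of a carbon-carbon bond costs. The forecaster concluded that so uphill a step should have a late transition state. The forecaster reasoned that C5-C6 would have to loosen before C5-C1 could close. The forecaster pictured two stages along the path: C5-C6 would stretch, and then the migrating carbon would swing over and close onto C1.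

Barriers are counted from the minimum at the reactant end of the path; unless something else is named they are given in electronic energy, in the gas phase, at B3LYP-D3(BJ)/def2-SVP. For the bonds, the bond orders are of Wiberg's kind, in the IAO basis. The atoms to watch are C5, C6 and C1: at 2% of the stretch of the path in which the bonds change the electronic energy at B3LYP-D3(BJ)/def2-SVP in the gas phase is 36.5 kcal/mol above the minimum at the reactant end of the path, with C5-C1 at 2.57 Å (bond order 0.02), C5-C6 at 1.81 Å (0.91).

Where along this stretch is the saddle point? The transition state lies at 55% of the stretch of the path in which the bonds change. The climb to it comes out as a barrier of 86.0 kcal/mol in electronic energy above the minimum at the reactant end of the path at B3LYP-D3(BJ)/def2-SVP in the gas phase. The calculation also gives a barrier of 91.4 kcal/mol in electronic energy above the minimum at the reactant end of the path at ωB97M-V/def2-TZVP//B3LYP-D3(BJ)/def2-SVP in the gas phase. On the height of the climb, the blind forecast of 62.0 kcal/mol for the barrier in electronic energy above the minimum at the reactant end of the path at B3LYP-D3(BJ)/def2-SVP in the gas phase lies 24.0 kcal/mol under the calculated value. The blind forecast that the transition state would be late does not hold: judged by how far the bond changes have come, the transition state is central.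

Do the bonds change together or one after the other? The forecast that the path would run in two stages does not hold: along the path the bonds change in one stage. C5-C6 is half changed at 50% of the stretch of the path in which the bonds change, and C5-C1 is half changed at 56% of that stretch. As for the sequence of these two bonds, the blind forecast that C5-C6 would change before C5-C1 along the path has the numbers leaning in its favour: they put C5-C6 ahead, though not by enough on every measure for a firm call.

On C5 once more, at 99% of the stretch of the path in which the bonds change the electronic energy at B3LYP-D3(BJ)/def2-SVP in the gas phase is 54.9 kcal/mol above the minimum at the reactant end of the path, with C5-C1 at 1.67 Å (bond order 0.96), C5-C6 at 2.62 Å (0.05). The point at 99% of that stretch is not the path's end: its energy stands 27.5 kcal/mol above the minimum at the product end of the path. The calculation finds a reaction energy in electronic energy between the minima at the two ends of the path at B3LYP-D3(BJ)/def2-SVP in the gas phase that comes to 27.4 kcal/mol.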